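`CC(C)/[CH:1]=[S+:8]/[O-:4].C/[CH:2]=[CH:7]\C(F)(F)F>>CC(C)[C@H:1]1[S:8][O:4][C@@H:2](C)[C@H:7]1C(F)(F)F`

`CC(C)/[CH:1]=[S+:8]/[O-:4].C/[CH:2]=[CH:7]\c1ccoc1>>CC(C)[C@@H:1]1[S:8][O:4][C@H:2](C)[C@@H:7]1c1ccoc1`

The two reactions drawn here belong to one class: read from left to right, each is a 1,3-dipolar cycloaddition of a sulfine (a thiocarbonyl oxide) to an alkene.

The single change between the two structures is the group on C7: a trifluoromethyl group, one carbon carrying three fluorines, in the trifluoromethyl member, and a 3-furyl group, a five-membered ring of four carbons and one oxygen, in the 3-furyl member. The ring of the 3-furyl group is joined to C7 through a carbon that has no bond to the ring oxygen. Everything else is shared. The sulfine is the same molecule in both: C1 carries an isopropyl group and one hydrogen and is double-bonded to S8, and S8 carries O4, with a formal plus charge on S8 and a formal minus charge on O4. The alkene partner has a double bond between C2 and C7, and C2 carries a methyl group; as drawn, that methyl group and the group on C7 stand cis. Two new bonds form, C1-C7 and O4-C2. C1-S8 drops to a single bond, and C7-C2 drops to a single bond. The changed group thus sits directly on C7, an atom that gains a bond. Each product is a saturated five-membered ring running C1, S8, O4, C2, C7, with the isopropyl group on C1, the methyl group on C2 and the changed group on C7.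

The kind of energy and the level stay the same throughout: electronic energy, at B3LYP-D3(BJ)/def2-SVP; for either member a barrier is the height above the separated molecules; gaps of 1.0 kcal/mol or less are left uncalled; the geometries come from the gas phase for both media.

In the gas phase one finds a barrier of 4.7 kcal/mol for the trifluoromethyl member and of 6.7 kcal/mol for the 3-furyl member, a gap of 2.0 kcal/mol with the trifluoromethyl member as the lower.

In a conductor-like polarizable continuum model of acetonitrile the calculation gives 8.0 kcal/mol for the trifluoromethyl member and 9.4 kcal/mol for the 3-furyl member; between the two lies a gap of 1.4 kcal/mol, the trifluoromethyl member being the lower.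

Going from the gas phase to the conductor-like model of acetonitrile, the barrier of the trifluoromethyl member moves by +3.3 kcal/mol, that of the 3-furyl member by +2.7 kcal/mol; taken as the 3-furyl member's barrier less the trifluoromethyl member's, the gap is +2.0 kcal/mol in the gas phase and +1.4 kcal/mol in the conductor-like model of acetonitrile, a move of 0.6 kcal/mol.

For the 436 pairs counted in this class, which 356 reactions make up, a gap moves by 0.7 kcal/mol in the median where a barrier moves by 2.2 kcal/mol (sizes alone), and by 1.1 kcal/mol or less in eight pairs of ten; counted over the 297 pairs whose gap is called in the gas phase: the same order in the conductor-like model of acetonitrile in 252, the other order in none, too close to call in 45; the count holds this pair too.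

For a further pair of this class, take the gap in the gas phase as the estimate of the gap in the conductor-like model of acetonitrile, usually to within 1.1 kcal/mol; a single barrier is another matter: its median move, 2.2 kcal/mol, is at least twice the gap's, 0.7 kcal/mol; these numbers leave aside how near the continuum model comes to the truth.

Here the gap moves by 0.6 kcal/mol and so lies within the 1.1 kcal/mol that eight of ten keep; the trifluoromethyl member has the lower barrier in the gas phase and in the conductor-like model of acetonitrile alike: the order holds.

How often such an estimate holds was counted on some computed cases of the class; for further cases it may hold less often.

A basis as small as def2-SVP describes oxidised sulfur poorly. Outside that comparison, on the same geometries, the more reliable ωB97M-V/def2-TZVP gives gas-phase barriers of 17.7 kcal/mol for the trifluoromethyl member and 17.9 kcal/mol for the 3-furyl member. By those values the two barriers are too close to rank. In acetonitrile, by the same solvent shifts as above, they become 21.0 kcal/mol for the trifluoromethyl member and 20.6 kcal/mol for the 3-furyl member, so there the two barriers are too close to rank.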